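Let us begin with what the forecaster has in front of it: the two drawn molecules, the list of bonds that change, the method and the medium, and the questions asked. It has no geometry, no energy and no orbital from any calculation. Here is the reaction on the board: `c1ccc([CH:9]=[N+:8]=[N-:4])cc1.C[C:6]1=[CH:3]C1>>C[C@@:6]12C[C@@H:3]1[C@H:9](c1ccccc1)[N:8]=[N:4]2`. To fix names, partner A is `[N-:4]=[N+:8]=[CH:9]c1ccccc1`, which bears N4, N8 and C9, and partner B is `C[C:6]1=[CH:3]C1`, which bears C3 and C6.

What can we all read off the drawing? In partner A the atoms C9, N8 and N4 stand in a row, with a phenyl group on C9 and formal charges on the two nitrogen atoms. Partner B is a three-membered ring whose double bond joins C3 and C6, and C6 carries a methyl group. C9-C3 forms and N4-C6 forms. C3-C6 drops to a single bond, and so does N8-C9. The product has a five-membered ring that shares the edge between C3 and C6 with the three-membered ring.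

Now the reasoning from the structures alone. The forecaster reasoned that the small ring of partner B makes its double bond unusually reactive, so the barrier should be low. It reasoned that the product should lie a long way below the reactants, so the saddle point should come early. The forecaster thought that C9 is the better donor end and that C3 is the open carbon, so the bond between them should be the tighter of the two at the saddle point. The forecaster argued that the nitrogen end is the weaker partner and that C6 has the methyl group beside it, so the bond to nitrogen should still be the longer one. On the barrier it assumed that the cost of bringing the two partners side by side is mostly paid in the complex already.

We turn to the optimised saddle point, where the reacting atoms form a ring of five atoms. We take the carbon-carbon contact to start with, and the structure has C9-C3 at 2.32 Å at the transition state. The forecast of 2.25 Å for C9-C3 was 0.07 Å too short, which counts as a hit. Across the ring we find N4-C6 at 2.35 Å. For this second contact, the forecast of 2.55 Å for N4-C6 was 0.20 Å too long. For scale we can write the two end values next to them: the path finishes with C9-C3 at 1.52 Å at the product end of the path and N4-C6 at 1.47 Å. The vibration that carries the system over the top is a single imaginary frequency of 435i cm-1.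

How far have the bonds come at this point? A word on bookkeeping before we answer: the charges are IAO charges and the bond orders are of Wiberg's kind, in the IAO basis, at B3LYP-D3(BJ)/def2-SVP. In these terms C9-C3 has covered 27% of the way to its product bond order at the transition state, and N4-C6 has covered 23% of the way to its product bond order. The old double bond of partner B still shows a C3-C6 bond order of 1.60. Along the reaction coordinate, along the path the bonds change in one stage. That brings us to the place of the saddle point on the path: the blind forecast that the transition state would be early holds: the saddle point is early.

What does it cost to get there? Our convention for the energies goes in the corner of the board: what follows is free energy (low modes after Grimme, 1 atm) at M06-2X/def2-TZVP on geometries from B3LYP-D3(BJ)/def2-SVP in the gas phase wherever nothing else is named, with each barrier counted from the complex of the two partners. We can split the electronic climb between the two molecules, and the 14.3 kcal/mol of electronic energy to distort partner A, the 6.5 kcal/mol of electronic energy to distort partner B and the electronic interaction energy of -13.0 kcal/mol between them add up to the barrier of 7.8 kcal/mol in electronic energy above the separated molecules at B3LYP-D3(BJ)/def2-SVP in the gas phase. The orbitals are worth a line as well: the gap from the HOMO of partner A to the LUMO of partner B at B3LYP-D3(BJ)/def2-SVP, 6.0 eV, is larger than the gap from the HOMO of partner B to the LUMO of partner A at B3LYP-D3(BJ)/def2-SVP, 4.9 eV. As for the flow of electrons, partner A has given up 0.07 e of charge at the transition state. Beyond the saddle point lies a -43.9 kcal/mol reaction energy in free energy (low modes after Grimme, 1 atm) between the minima at the two ends of the path at M06-2X/def2-TZVP//B3LYP-D3(BJ)/def2-SVP in the gas phase. The quantity that was asked for comes now, and the calculation gives a barrier in free energy (low modes after Grimme, 1 atm) above the complex of the two partners at M06-2X/def2-TZVP//B3LYP-D3(BJ)/def2-SVP in the gas phase that comes to 18.5 kcal/mol. Set against that number, the blind forecast of 11.0 kcal/mol for the barrier in free energy (low modes after Grimme, 1 atm) above the complex of the two partners at M06-2X/def2-TZVP//B3LYP-D3(BJ)/def2-SVP in the gas phase was 7.5 kcal/mol too low.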